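`O=[C:7]1[O:10][C@@H:2]2[CH:9]=[CH:4][C@@:11]1(F)[C:6](c1ccc(C(F)(F)F)cc1)=[CH:8]2`

Fluorine sits on bridgehead C11 and hydrogen on bridgehead C2 in the step `O=[C:7]1[O:10][C@@H:2]2[CH:9]=[CH:4][C@@:11]1(F)[C:6](c1ccc(C(F)(F)F)cc1)=[CH:8]2>>O=[C:7]=[O:10].FC(F)(F)c1ccc(-[c:6]2[c:11](F)[cH:4][cH:9][cH:2][cH:8]2)cc1`. As drawn, from left to right, this step is a retro-Diels-Alder loss of carbon dioxide from the bicyclic adduct of a 2-pyrone and an alkyne.

What else stands at these two atoms? C11 carries the carbonyl carbon C7, and its neighbour C6 bears a phenyl ring with a trifluoromethyl group para to C6. C2 carries the ring oxygen O10. Three bridges of two atoms each join C2 and C11: the alkene bridges C4-C9 and C6-C8, and the lactone link O10-C7, with the carbonyl oxygen on C7.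

Which bonds break? Two do, C11-C7 and C2-O10, and these are the two bonds that tie the lactone link to the bridgeheads. As drawn, no bond forms.

What becomes of the lactone link? C7 and O10 leave as carbon dioxide, and O10-C7 rises to a double bond.

What becomes of the remaining ring? The ring of C2, C9, C4, C11, C6 and C8 is six-membered. C4-C9 and C6-C8, drawn double in the reactant, become bonds of a benzene ring in the product, and C11-C4, C11-C6, C9-C2 and C2-C8 gain double-bond character.

What is the organic product? It is a fluorinated biphenyl, with the fluorine on C11 ortho to the bond between its two rings.

The level is B3LYP-D3(BJ)/def2-SVP throughout, and the kind of energy is electronic; a barrier is counted from the reactant at its lowest located minimum; a solvent model enters by single points alone, on the geometries optimised in the gas phase. For this step a barrier of 12.4 kcal/mol in the gas phase stands beside one of 11.5 kcal/mol in a conductor-like polarizable continuum model of acetonitrile, a shift of -0.9 kcal/mol with the change of medium. With 367 steps of this class counted, the shift of the barrier has -1.0 kcal/mol as its median and -1.8 kcal/mol to -0.2 kcal/mol as the span of eight in ten; this step belongs to those counted and lies within that span. Turning to a further step of this class, take 1.0 kcal/mol off its barrier in the gas phase to estimate the one in the conductor-like model of acetonitrile; the margin that goes with the estimate is 0.8 kcal/mol (so far does the span reach from its median); the margin takes up the spread of the shift: how near a continuum model comes to a real solvent is another matter; at 0.8 kcal/mol the margin is over half of the median's 1.0 kcal/mol: the rule says which way the barrier shifts rather than how far. With this step's own numbers the rule reads 12.4 kcal/mol less 1.0 kcal/mol, or 11.4 kcal/mol, while the conductor-like model of acetonitrile gives 11.5 kcal/mol; the gap, 0.1 kcal/mol, lies inside the margin; with nothing taken off the gap would be 0.9 kcal/mol.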